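`COC(OC)/[CH:1]=[CH:3]/[CH2:4][O:2][C:6](C(Cl)(Cl)Cl)=[NH:7]`

Note to self: read the groups first. C1 carries the dimethoxymethyl group and has a double bond to C3. C3 is joined to the methylene carbon C4, and C4 carries O2. O2 is joined to C6, which bears the trichloromethyl group and a double bond to N7, and N7 has one hydrogen.

The step as drawn: `COC(OC)/[CH:1]=[CH:3]/[CH2:4][O:2][C:6](C(Cl)(Cl)Cl)=[NH:7]>>COC(OC)[C@H:1]([CH:3]=[CH2:4])[NH:7][C:6](C(Cl)(Cl)Cl)=[O:2]`

The step drawn here, read from left to right, is a [3,3]-sigmatropic rearrangement of an allylic imidate to an amide (the Overman type).

Reading the two sides against each other, N7-C1 forms and O2-C4 breaks. C6-O2 rises to a double bond, and so does C4-C3. N7-C6 drops to a single bond, and so does C3-C1. At the saddle point the reacting atoms form a ring of six atoms, a chair.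

From the structures one would expect the amide to be the strongly favoured side. The forecaster reasoned that forming the amide would make the step run downhill. The forecaster thought the trichloromethyl group should make the imidate a good leaving group at O2. It reasoned that this would lower the barrier. It expected a concerted path and a barrier under that of an unactivated all-carbon rearrangement.

So how high is the climb? For the numbers, unless something else is named, an energy here is an electronic energy at ωB97M-V/def2-TZVP on geometries from B3LYP-D3(BJ)/def2-SVP in the gas phase, and a barrier is counted from the reactant at its lowest located minimum. The calculation puts the step at a barrier of 33.3 kcal/mol in electronic energy above the reactant at its lowest located minimum at ωB97M-V/def2-TZVP//B3LYP-D3(BJ)/def2-SVP in the gas phase. The blind forecast of 25.0 kcal/mol for the barrier in electronic energy above the reactant at its lowest located minimum at ωB97M-V/def2-TZVP//B3LYP-D3(BJ)/def2-SVP in the gas phase lies 8.3 kcal/mol under the calculated value.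

Now the kinds of energy, one at a time. With zero-point energy included, the step has a barrier of 32.0 kcal/mol in electronic energy with zero-point energy above the reactant at its lowest located minimum at ωB97M-V/def2-TZVP//B3LYP-D3(BJ)/def2-SVP in the gas phase. Enthalpy brings a barrier of 31.6 kcal/mol in enthalpy above the reactant at its lowest located minimum at ωB97M-V/def2-TZVP//B3LYP-D3(BJ)/def2-SVP in the gas phase. Free energy comes next, with a barrier of 34.1 kcal/mol in free energy (harmonic, 1 atm) above the reactant at its lowest located minimum at ωB97M-V/def2-TZVP//B3LYP-D3(BJ)/def2-SVP in the gas phase. Changing the treatment of the low modes brings a barrier of 33.2 kcal/mol in free energy (low modes after Grimme, 1 atm) above the reactant at its lowest located minimum at ωB97M-V/def2-TZVP//B3LYP-D3(BJ)/def2-SVP in the gas phase.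

The standard state of a free energy is the reference concentration at which each dissolved species is counted, in place of a reference pressure for a gas.

On that footing the step has a barrier of 34.1 kcal/mol in free energy (harmonic, 1 M) above the reactant at its lowest located minimum at ωB97M-V/def2-TZVP//B3LYP-D3(BJ)/def2-SVP in the gas phase, and the low-mode version has a barrier of 33.2 kcal/mol in free energy (low modes after Grimme, 1 M) above the reactant at its lowest located minimum at ωB97M-V/def2-TZVP//B3LYP-D3(BJ)/def2-SVP in the gas phase.

Next, the same geometries under other levels. With the saddle point and the minima on both sides kept as optimised at B3LYP-D3(BJ)/def2-SVP, the barrier in electronic energy above the reactant at its lowest located minimum in the gas phase comes to 27.1 kcal/mol at B3LYP-D3(BJ)/def2-SVP, 27.2 kcal/mol at B3LYP-D3(BJ)/def2-TZVP, 35.2 kcal/mol at M06-2X/6-31G(d), 34.0 kcal/mol at ωB97X-D/def2-TZVP and 33.3 kcal/mol at ωB97M-V/def2-TZVP. First the basis set: set against B3LYP-D3(BJ)/def2-SVP, B3LYP-D3(BJ)/def2-TZVP//B3LYP-D3(BJ)/def2-SVP moves the barrier, counted from the reactant at its lowest located minimum, by 0.1 kcal/mol, which counts as about the same, both in electronic energy in the gas phase. Then one other functional: set against B3LYP-D3(BJ)/def2-SVP, ωB97X-D/def2-TZVP//B3LYP-D3(BJ)/def2-SVP raises the barrier, counted from the reactant at its lowest located minimum, by 6.9 kcal/mol, both in electronic energy in the gas phase. And the remaining one: set against B3LYP-D3(BJ)/def2-SVP, M06-2X/6-31G(d)//B3LYP-D3(BJ)/def2-SVP raises the barrier, counted from the reactant at its lowest located minimum, by 8.1 kcal/mol, both in electronic energy in the gas phase.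

Continuum solvent comes in at the end of the barrier notes: going from the gas phase to a conductor-like polarizable continuum model of toluene at B3LYP-D3(BJ)/def2-SVP, in electronic energy, moves the barrier, counted from the reactant at its lowest located minimum, by 0.6 kcal/mol, which counts as about the same, and going from the gas phase to the SMD (solvation model based on density) continuum model of toluene at B3LYP-D3(BJ)/def2-SVP, in electronic energy, moves the barrier, counted from the reactant at its lowest located minimum, by 0.5 kcal/mol, which counts as about the same. The second solvent gives a pair as well: going from the gas phase to a conductor-like polarizable continuum model of acetonitrile at B3LYP-D3(BJ)/def2-SVP, in electronic energy, lowers the barrier, counted from the reactant at its lowest located minimum, by 1.1 kcal/mol, and going from the gas phase to the SMD (solvation model based on density) continuum model of acetonitrile at B3LYP-D3(BJ)/def2-SVP, in electronic energy, lowers the barrier, counted from the reactant at its lowest located minimum, by 1.1 kcal/mol.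

Where does the step lead? The path ends with a reaction energy in electronic energy between the minima at the two ends of the path at ωB97M-V/def2-TZVP//B3LYP-D3(BJ)/def2-SVP in the gas phase that comes to -17.5 kcal/mol. The geometry's own level has a reaction energy in electronic energy between the minima at the two ends of the path at B3LYP-D3(BJ)/def2-SVP in the gas phase that comes to -20.2 kcal/mol. The step also shows a reaction energy in electronic energy between the separate, relaxed molecules of the two sides at ωB97M-V/def2-TZVP//B3LYP-D3(BJ)/def2-SVP in the gas phase that comes to -19.7 kcal/mol. The blind forecast of -17.0 kcal/mol for the reaction energy in electronic energy between the separate, relaxed molecules of the two sides at ωB97M-V/def2-TZVP//B3LYP-D3(BJ)/def2-SVP in the gas phase lies 2.7 kcal/mol over the calculated value.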